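What barrier does this step have in two kinds of calculation, and what do I allow for on a next step of its class?

Let us start from the structures as drawn: `CC[N-:4]/[N+:8](C)=[N:5]/C.FC(F)[C:2]#[CH:1]>>CC[N:4]1[N:8](C)[N:5](C)[CH:1]=[C:2]1C(F)F`. As drawn, from left to right, this step is a 1,3-dipolar cycloaddition of an azimine to an alkyne.

Look at the groups on the reacting atoms, taking the azimine from one end to the other. N4 carries an ethyl group and the formal negative charge. N8, the middle nitrogen, carries a methyl group and the formal positive charge. N5, at the other end, carries a methyl group as well and is drawn with a double bond to N8. The chain N4, N8, N5 is three atoms long, and its two ends are the atoms that take up new bonds.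

Now the alkyne. C1 is its terminal carbon and bears a hydrogen. C2 is its inner carbon and bears a difluoromethyl group, whose carbon has two fluorines and one hydrogen. A triple bond joins the two alkyne carbons, and the fluorines stand one atom away from C2.

Next, read across the arrow. N5-C1 forms, joining the methyl-bearing end of the azimine to the hydrogen-bearing carbon of the alkyne. N4-C2 forms, joining the ethyl-bearing end to the carbon with the difluoromethyl group. N5-N8 drops to a single bond. C1-C2, a triple bond on the left, stands as a double bond on the right. New in the product is a five-membered ring of three nitrogens and two carbons, with no formal charge on any atom.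

Gas phase, electronic energies, barriers from the separated molecules; the geometries come from B3LYP-D3(BJ)/def2-SVP. The barrier of this step: 9.3 kcal/mol at B3LYP-D3(BJ)/def2-SVP; 13.7 kcal/mol at B3LYP-D3(BJ)/def2-TZVP; the move, +4.4 kcal/mol. Over 255 steps of the class, computed alike, that change has a median of +5.2 kcal/mol; its middle eight tenths run from +3.7 kcal/mol to +6.3 kcal/mol: this step lies inside that span. In eight of ten or more of these steps the class's median, added to the barrier at B3LYP-D3(BJ)/def2-SVP, gave the barrier at B3LYP-D3(BJ)/def2-TZVP to within 1.5 kcal/mol: on a next step of the class computed alike allow for that much. For this step too the sum came within the allowance: 14.5 kcal/mol, 0.8 kcal/mol from its barrier at B3LYP-D3(BJ)/def2-TZVP.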